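`C[N:1]1[C:6](=[O:7])[C:10](=[O:5])[CH:2]=[C:4]1c1ccc(-c2ccoc2)cc1`

The five-membered ring of the reactant is built from N1, C6, C10, C2 and C4. N1 carries a methyl group, C6 and C10 are neighbouring carbonyl carbons bearing O7 and O5, C2 carries one hydrogen, and C4 carries a phenyl ring with a furyl group at its para position. The step under study is `C[N:1]1[C:6](=[O:7])[C:10](=[O:5])[CH:2]=[C:4]1c1ccc(-c2ccoc2)cc1>>C/[N:1]=[C:4](\c1ccc(-c2ccoc2)cc1)[CH:2]=[C:10]=[O:5].[C-:6]#[O+:7]`. As drawn, from left to right, this step is a loss of carbon monoxide from a pyrrole-2,3-dione to an imidoylketene.

N1-C6 and C6-C10 break, both at C6, and carbon monoxide leaves with C6 and O7. N1-C4 rises to a double bond, C2-C4 drops to a single bond, and C10-C2 rises to a double bond.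

The forecaster argued that such a loss would need strong heating and would run cleanly in a single step. It reasoned that the methyl group would make N1 a good donor. It thought that the aryl group on C4 would stabilise the delocalised transition state. It expected the strong triple bond of the departing carbon monoxide to help as well. For the balance of the step, the forecaster reasoned that two single bonds would be lost. It expected a new multiple bond at N1, a cumulated one at C10 and the third bond of carbon monoxide to replace them. The forecaster judged this exchange to be roughly balanced but slightly uphill in electronic energy.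

Energies are given in electronic energy at ωB97M-V/def2-TZVP//B3LYP-D3(BJ)/def2-SVP in the gas phase, unless something else is named, and a barrier is counted from the reactant at its lowest located minimum. For the climb to the saddle point, the calculation arrives at a 43.5 kcal/mol barrier in electronic energy above the reactant at its lowest located minimum at ωB97M-V/def2-TZVP//B3LYP-D3(BJ)/def2-SVP in the gas phase. The blind forecast of 34.0 kcal/mol for the barrier in electronic energy above the reactant at its lowest located minimum at ωB97M-V/def2-TZVP//B3LYP-D3(BJ)/def2-SVP in the gas phase was 9.5 kcal/mol too low.

Other kinds of energy put other numbers on the same saddle point. Zero-point energy is the vibrational energy that a molecule keeps even in its lowest vibrational state. With this term included, the step shows a 39.9 kcal/mol barrier in electronic energy with zero-point energy above the reactant at its lowest located minimum at ωB97M-V/def2-TZVP//B3LYP-D3(BJ)/def2-SVP in the gas phase. Next on the ladder comes a 40.7 kcal/mol barrier in enthalpy above the reactant at its lowest located minimum at ωB97M-V/def2-TZVP//B3LYP-D3(BJ)/def2-SVP in the gas phase. The step then stands at a 38.6 kcal/mol barrier in free energy (harmonic, 1 atm) above the reactant at its lowest located minimum at ωB97M-V/def2-TZVP//B3LYP-D3(BJ)/def2-SVP in the gas phase, and the treatment of low modes brings a 39.0 kcal/mol barrier in free energy (low modes after Grimme, 1 atm) above the reactant at its lowest located minimum at ωB97M-V/def2-TZVP//B3LYP-D3(BJ)/def2-SVP in the gas phase. The change of standard state gives a 38.6 kcal/mol barrier in free energy (harmonic, 1 M) above the reactant at its lowest located minimum at ωB97M-V/def2-TZVP//B3LYP-D3(BJ)/def2-SVP in the gas phase and a 39.0 kcal/mol barrier in free energy (low modes after Grimme, 1 M) above the reactant at its lowest located minimum at ωB97M-V/def2-TZVP//B3LYP-D3(BJ)/def2-SVP in the gas phase.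

Now the level of theory, on unchanged geometries. The barrier in electronic energy above the reactant at its lowest located minimum in the gas phase, always with the saddle point and the minima on both sides as optimised at B3LYP-D3(BJ)/def2-SVP, comes to 45.7 kcal/mol at B3LYP-D3(BJ)/def2-SVP, 43.8 kcal/mol at B3LYP/6-31G(d), 43.2 kcal/mol at M06-2X/6-311+G(d,p), 43.5 kcal/mol at M06-2X/def2-TZVP and 43.5 kcal/mol at ωB97M-V/def2-TZVP. Set against the starting point of that series, in electronic energy in the gas phase, the change from B3LYP-D3(BJ)/def2-SVP to B3LYP/6-31G(d)//B3LYP-D3(BJ)/def2-SVP lowers the barrier, counted from the reactant at its lowest located minimum, by 1.9 kcal/mol. Likewise, in electronic energy in the gas phase, the change from B3LYP-D3(BJ)/def2-SVP to M06-2X/6-311+G(d,p)//B3LYP-D3(BJ)/def2-SVP lowers the barrier, counted from the reactant at its lowest located minimum, by 2.5 kcal/mol. In the same way, in electronic energy in the gas phase, the change from B3LYP-D3(BJ)/def2-SVP to M06-2X/def2-TZVP//B3LYP-D3(BJ)/def2-SVP lowers the barrier, counted from the reactant at its lowest located minimum, by 2.2 kcal/mol.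

The step leads to the imidoylketene and carbon monoxide. The calculation places there a reaction energy of 29.2 kcal/mol in electronic energy between the minima at the two ends of the path at ωB97M-V/def2-TZVP//B3LYP-D3(BJ)/def2-SVP in the gas phase, beside a reaction energy of 38.6 kcal/mol in electronic energy between the minima at the two ends of the path at B3LYP-D3(BJ)/def2-SVP in the gas phase. The last figure for this end of the step is a reaction energy of 31.2 kcal/mol in electronic energy between the separate, relaxed molecules of the two sides at ωB97M-V/def2-TZVP//B3LYP-D3(BJ)/def2-SVP in the gas phase. The blind forecast of 7.0 kcal/mol for the reaction energy in electronic energy between the separate, relaxed molecules of the two sides at ωB97M-V/def2-TZVP//B3LYP-D3(BJ)/def2-SVP in the gas phase was 24.2 kcal/mol too low.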